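Question: which bonds change in the step `[BH3-:6][NH3+:8].COC(=O)OC[C:2](C)=[O:3]>>[BH2:6][NH2:8].COC(=O)OC[C@@H:2](C)[OH:3]`, and how high is its barrier?

Start with the left side. Here `[BH3-:6][NH3+:8]` joins one boron, B6, to one nitrogen, N8. B6 carries three hydrogens and a formal negative charge, and N8 carries three hydrogens and a formal positive charge. Of these hydrogens, H6 on B6 and H8 on N8 are the two that move, and they stand on neighbouring atoms.

The partner `COC(=O)OC[C:2](C)=[O:3]` is a ketone. Its carbonyl carbon C2 is doubly bonded to the oxygen O3 and also carries a methyl group and a methylene group. The methylene group is tied through an oxygen to a methyl carbonate group, which lies outside the named atoms and stays as drawn on both sides.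

Now the right side. H6 goes from B6 to C2: B6-H6 breaks and H6-C2 forms. H8 goes from N8 to O3: H8-N8 breaks and H8-O3 forms. C2-O3 drops to a single bond, and O3 is now the oxygen of a hydroxyl group. C2 now bears four different groups: the former H6, the hydroxyl group, the methyl group and the methylene group. The product `COC(=O)OC[C@@H](C)O` is a secondary alcohol, drawn with one configuration at that centre. The other product, `[BH2:6][NH2:8]`, keeps B6 and N8 joined, with two hydrogens on each and the formal charges gone. Two bonds break and two form in the same step: B6 and N8 each give up one hydrogen, and the two ends of the carbonyl group each take one.

How high is the barrier of this transfer?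

Energies are electronic, at B3LYP-D3(BJ)/def2-SVP; the barrier is counted from the complex of the two partners; each number in a solvent rests on single points at the gas-phase geometries and is set against the gas phase; 0.5 kcal/mol or less counts as about the same. For this step the calculation finds a barrier of 14.4 kcal/mol in the gas phase. The conductor-like model raises the barrier by 2.6 kcal/mol in acetonitrile and raises it by 1.4 kcal/mol in toluene. SMD raises the barrier by 4.3 kcal/mol in acetonitrile and raises it by 1.8 kcal/mol in toluene. For acetonitrile SMD leaves the barrier 1.7 kcal/mol above the conductor-like model's, the larger of the two gaps between the models. By charge is meant the IAO charge. The named atoms are B6 and N8, H6 and H8 on them, and C2 and O3 of the ketone; at them B6-H6 and H8-N8 break, H6-C2 and H8-O3 form, and C2-O3 drops to a single bond. Signs aside, the named atoms bear 0.14 e less charge at the transition state than at the reactant end of the path. Take 100 steps computed alike whose named atoms bear over 0.10 e less charge, signs aside, at the transition state: acetonitrile in the conductor-like model lowers the barrier in 31 of them, leaves it about the same in 36 and raises it in 33; this step is among the 33 with the higher barrier; in SMD acetonitrile raises this step's barrier.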